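`C/[N+:4]([CH2-:3])=[CH:5]\[C:7](C)=O.Br[C:2]#[CH:9]>>C[N:4]1[CH2:3][C:2](Br)=[CH:9][C@@H:5]1[C:7](C)=O`

`C/[N+:4]([CH2-:3])=[CH:5]\c1ccccc1.Br[C:2]#[CH:9]>>C[N:4]1[CH2:3][C:2](Br)=[CH:9][C@@H:5]1c1ccccc1`

One class holds both reactions shown: taken from left to right as drawn, either one is a 1,3-dipolar cycloaddition of an azomethine ylide to an alkyne.

The acetyl member and the phenyl member both use the same alkyne, with bromine on C2 and hydrogen on C9, and the same ylide core: a methylene end C3 on N4, which carries a methyl group and a double bond to C5. On the left-hand side of each reaction stand two separate molecules, the ylide and the alkyne, with a plus charge drawn on N4 and a minus charge on C3. On the right-hand side stands one molecule with a ring of five atoms, N4, C3, C2, C9 and C5, and no formal charges. That side has two bonds the left-hand side lacks: C5-C9 and C3-C2. No link between two atoms is gone. C9-C2 drops from a triple to a double bond, and C5-N4 drops to a single bond. The one group that is changed sits on C5: acetyl in the acetyl member, phenyl in the phenyl member. It is joined to C5 through C7 on both sides, directly on an atom whose bonds change. On the right-hand side, C5 is the ring carbon between N4 and C9.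

The same structures, optimised at B3LYP-D3(BJ)/def2-SVP, are used for both kinds of energy, and the harmonic frequencies come from that level; reaction energies are ranked with their signs, the more negative being the lower, and not ranked at 1.0 kcal/mol or less apart; the level B3LYP-D3(BJ)/def2-SVP and the gas phase are common to the four reaction energies; a reaction energy is, for both members, the difference between the separate, relaxed molecules of the two sides, left-hand side subtracted from right-hand side; free energy is meant at 298.15 K, with each molecule as an ideal gas at 1 atm; where two molecules become one, the free motion of two is traded for vibration in one, and the entropy so lost puts the reaction energy in free energy above the electronic one. The acetyl member has a reaction energy of -77.5 kcal/mol in electronic energy, the phenyl member one of -90.8 kcal/mol: the phenyl member is lower in reaction energy by 13.3 kcal/mol. The acetyl member's reaction energy in free energy amounts to -62.1 kcal/mol, the phenyl member's to -74.7 kcal/mol; the difference comes to 12.6 kcal/mol, and the lower value belongs to the phenyl member. The phenyl member's reaction energy less the acetyl member's equals the energy of an exchange on paper, in which the phenyl member's reaction runs forwards and the acetyl member's backwards. The acetyl member's reaction energy shifts by +15.4 kcal/mol between electronic energy and free energy; the phenyl member's shifts by +16.1 kcal/mol; the difference was -13.3 kcal/mol and becomes -12.6 kcal/mol: a change of 0.7 kcal/mol. Within the class (545 counted pairs from 374 reactions), one reaction energy shifts by 17.7 kcal/mol and a pair's difference by 0.7 kcal/mol (median sizes); in eight pairs out of ten the difference changes by 1.6 kcal/mol at most; a lower member is named in electronic energy in 468 pairs; in free energy that member stays lower in 429, gives way in none, and the call is too close in 39; this pair was itself counted. In the case of one more pair from this class, estimate the difference in free energy by the one in electronic energy; eight times out of ten the two lie within 1.6 kcal/mol; the ranking is kept in 429 of 468 ranked pairs; single reaction energies are shifted at least twice as much, 17.7 kcal/mol against 0.7 kcal/mol in the median; what is measured is the change of the kind of energy, not the error of the harmonic treatment. Held against that rule, this pair's difference changes by 0.7 kcal/mol, within the rule's 1.6 kcal/mol; the phenyl member stays the lower member, in electronic energy and in free energy.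

How often such an estimate holds was counted on some computed cases of the class; for further cases it may hold less often.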